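A: Begin at the reactant end of the path, with `COC[C:1]#[N+:2][N-:6][C:3](=[O:9])C(C)(C)C`. C1 carries the methoxymethyl group and a triple bond to N2. N2 bears the formal positive charge, N6 bears the formal negative charge, and N6 is joined to C3.

B: And what does C3 carry?

A: C3 carries the tert-butyl group and a double bond to O9. O9 and C1 share no bond in this structure. The step as drawn is `COC[C:1]#[N+:2][N-:6][C:3](C(C)(C)C)=[O:9]>>COC[c:1]1[n:2][n:6][c:3](C(C)(C)C)[o:9]1`.

B: Which new connection does the drawing ask for?

A: C1-O9 forms, so a ring closes. The drawing marks no bond as breaking. C1 keeps the methoxymethyl group, C3 keeps the tert-butyl group, and N2 stays joined to N6.

B: What size of ring does that give?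

A: The product, `COCc1nnc(C(C)(C)C)o1`, has a five-membered ring with two nitrogens, two carbons and one oxygen.

A: The step drawn here, read from left to right, is a ring closure of an N-acyl nitrile imine to a 1,3,4-oxadiazole.

A: For the bonds, bond orders are Wiberg bond orders in the IAO basis.

B: Where does the transition state lie?

A: 26% of the stretch of the path in which the bonds change lies before the transition state. For the energies, unless the sentence names something else, read every energy as electronic energy at B3LYP-D3(BJ)/def2-SVP in the gas phase and every barrier as measured from the minimum at the reactant end of the path.

B: How high is the transition state?

A: The calculation puts the climb at a barrier of 7.0 kcal/mol above the minimum at the reactant end of the path, in electronic energy at B3LYP-D3(BJ)/def2-SVP in the gas phase. Beside it stands a barrier of 4.3 kcal/mol above the minimum at the reactant end of the path, in electronic energy at ωB97M-V/def2-TZVP//B3LYP-D3(BJ)/def2-SVP in the gas phase. The path runs in one stage.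

B: How far has the forming bond come at the transition state?

A: Early or late is judged here by the bond order: the forming bond has come 16% of its way at the transition state (early under 40%, late over 60%), which makes it early; the place on the way, in per cent of the stretch, is a second measure.

B: What do energy and C1-O9 look like near the middle of the stretch?

A: 51% of the way along the stretch of the path in which the bonds change, the electronic energy at B3LYP-D3(BJ)/def2-SVP in the gas phase lies 4.5 kcal/mol above the minimum at the reactant end of the path; C1-O9 measures 2.03 Å (bond order 0.43).

B: Where does C1-O9 reach the midpoint of its change?

A: C1-O9 reaches half of its change at 62% of the stretch of the path in which the bonds change.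

B: And what does C1-O9 measure close to the end of the stretch?

A: 97% of the way along the stretch of the path in which the bonds change, the electronic energy at B3LYP-D3(BJ)/def2-SVP in the gas phase lies 20.6 kcal/mol below the minimum at the reactant end of the path; C1-O9 measures 1.46 Å (bond order 0.99). At 97% of that stretch the path is not yet at its end: the energy there lies 9.8 kcal/mol above the minimum at the product end of the path. Overall the step shows a reaction energy that comes to -30.4 kcal/mol between the minima at the two ends of the path, in electronic energy at B3LYP-D3(BJ)/def2-SVP in the gas phase. B3LYP-D3(BJ)/def2-SVP puts this step's reaction energy too high: on the same geometries ωB97M-V/def2-TZVP gives -40.7 kcal/mol.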